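Which bonds are made and broken in `CC[C@@H:9](CC(=O)OC)[C:5](=O)[N:1]=[N+:8]=[N-:2]>>CC[C@@H:9](CC(=O)OC)[N:1]=[C:5]=O.[N:8]#[N:2]`, and what does each reacting atom bear on either side of the arrow?

As drawn, from left to right, this step is a Curtius rearrangement.

C9-N1 has to be made, and C9-C5 and N1-N8 have to be broken. In the same step C5-N1 rises to a double bond and N8-N2 rises to a triple bond. The single reactant is an acyl azide, and the arrow divides it into two molecules, an isocyanate and dinitrogen. In the reactant a chain of three nitrogens runs from N1 through N8 to N2. N1 carries C5 and no formal charge, N8 carries the positive formal charge and N2 the negative one. C5 is the carbonyl carbon of the acyl group and bears the oxygen, N1 and C9. C9 is a stereocentre with four different neighbours: a hydrogen, an ethyl group, C5 and a methylene group that leads on to a methyl ester. That ester holds none of the labelled atoms and is drawn alike on both sides. No ring stands in the reactant or in either product.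

In the isocyanate the new bond is C9-N1, and N1 now stands between C9 and C5. C5 has two neighbours, N1 and the oxygen, with a double bond to each. C9 keeps its hydrogen, its ethyl group and its methylene group, and the drawn stereo mark puts N1 in the position that C5 holds in the reactant. N8 and N2 leave as a neutral molecule, which carries neither of the formal charges of the azide.

Gas phase, electronic energies, barriers from the reactant at its lowest located minimum; the geometries come from B3LYP-D3(BJ)/def2-SVP. Between B3LYP-D3(BJ)/def2-SVP and B3LYP-D3(BJ)/def2-TZVP this step's barrier moves by -5.9 kcal/mol: from 35.1 kcal/mol to 29.2 kcal/mol. Of its class 203 steps are computed alike: for them that move has a median of -5.7 kcal/mol, and eight of ten lie between -6.8 kcal/mol and -5.2 kcal/mol: this step lies inside that span. What to allow for on a next step of this class computed alike: 1.1 kcal/mol around the barrier at B3LYP-D3(BJ)/def2-SVP with the class's median added, as in eight of ten or more of these steps. For this step too the sum came within the allowance: 29.4 kcal/mol, 0.2 kcal/mol from its barrier at B3LYP-D3(BJ)/def2-TZVP.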